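`CC(C)/[CH:3]=[S+:1]/[O-:4].C[C:8](C(=O)C(F)(F)F)=[CH2:7]>>CC(C)[C@@H:3]1[S:1][O:4][CH2:7][C@@:8]1(C)C(=O)C(F)(F)F`

The step drawn here, read from left to right, is a 1,3-dipolar cycloaddition of a sulfine (a thiocarbonyl oxide) to an alkene.

Two bonds have to be made: C3-C8 and O4-C7. Nothing is drawn as breaking outright. C3-S1 drops to a single bond, and C8-C7 drops to a single bond. S1-O4 is drawn as a single bond on both sides of the arrow.

In the sulfine `CC(C)/[CH:3]=[S+:1]/[O-:4]`, C3 is doubly bonded to S1, and S1 is singly bonded to O4. S1 carries the formal positive charge and O4 the formal negative charge. C3 bears one hydrogen and an isopropyl group, and that group and O4 are drawn trans across the double bond to S1.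

The alkene `[CH2:7]=[C:8](C)C(=O)C(F)(F)F` is a ketone whose double bond stands right next to the carbonyl group. C7 is a methylene end with two hydrogens. C8 bears a methyl group and the carbonyl carbon, and the far side of that carbonyl carries a trifluoromethyl group. The two ends of the alkene are therefore different: the sulfine's carbon C3 bonds to the substituted end C8, and its oxygen O4 bonds to the methylene end C7.

The product `CC(C)[C@@H:3]1[S:1][O:4][CH2:7][C@@:8]1(C)C(=O)C(F)(F)F` holds a new five-membered ring of S1, O4, C7, C8 and C3, with no formal charge left on S1 or O4. C3 and C8 are stereocentres with the configurations as drawn, and C8 now bears four carbons.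

At the saddle point the reacting atoms form a ring of five atoms, and the transition state is exo, with the ketone's carbonyl group s-trans to the reacting C8-C7 double bond.

Gas phase, electronic energies, barriers from the complex of the two partners; the geometries come from B3LYP-D3(BJ)/def2-SVP. From the separated molecules this step's barrier at B3LYP-D3(BJ)/def2-SVP reads 1.0 kcal/mol; they first bind to a complex 10.4 kcal/mol below them, and from that complex the barriers here are counted. The depth of the complex is no sharp number here: in a double-zeta basis close partners borrow each other's basis functions, and that lowers both the complex and the transition state by a few kcal/mol against the separated molecules. From B3LYP-D3(BJ)/def2-SVP to ωB97M-V/def2-TZVP this step's barrier goes from 11.4 kcal/mol to 20.5 kcal/mol: by +9.1 kcal/mol. Eight of ten of the 450 steps of its class computed alike show a move between +7.0 kcal/mol and +8.9 kcal/mol, with a median of +8.0 kcal/mol: this step lies over the upper end of that span. What to allow for on a next step of this class computed alike: 1.0 kcal/mol around the barrier at B3LYP-D3(BJ)/def2-SVP with the class's median added, as in eight of ten or more of these steps. This step's own sum, 19.4 kcal/mol, misses its barrier at ωB97M-V/def2-TZVP by 1.1 kcal/mol: more than the allowance; taken as it is, the barrier at B3LYP-D3(BJ)/def2-SVP misses that at ωB97M-V/def2-TZVP by 9.1 kcal/mol; this step is one of the 450 steps counted.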